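Bonds to make and break in `[BH3-:9][NH3+:4].CC(=O)OCC/[CH:7]=[N:8]/C>>[BH2:9][NH2:4].CC(=O)OCC[CH2:7][NH:8]C`: H4-N8 and H9-C7 form, H4-N4 and B9-H9 break. Two bonds form, two break, and each named hydrogen changes partner: H9 goes from boron B9 to carbon C7, H4 from nitrogen N4 to nitrogen N8.

Now the molecules. On the left stands ammonia borane, drawn with a negative formal charge on B9 and a positive one on N4, the two atoms joined by a single bond. B9 carries three hydrogens, H9 among them, and N4 carries three, H4 among them. The partner is an imine, with C7 double-bonded to N8. C7 bears one hydrogen of its own and a carbon chain; N8 bears a methyl group. Along the chain from C7 come two methylene groups, then the oxygen of an acetate ester.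

As drawn, from left to right, this step is a transfer of two hydrogens from an amine borane to an imine.

Going through it atom by atom. At one end of the borane, B9 gives up H9 and keeps its two other hydrogens. At the other end, N4 gives up H4 and keeps its two other hydrogens. B9 and N4 stay bonded to each other, and the product as drawn, an aminoborane, has no formal charge on either atom. On the imine, C7 takes H9, N8 takes H4, and C7-N8 drops to a single bond. C7 becomes a methylene carbon with two hydrogens, one of them the former H9, and stays joined to the chain. N8 ends up as the nitrogen of a secondary amine, holding the former H4, the methyl group and C7.

One molecule gives a hydrogen from each of two neighbouring atoms, and the other takes a hydrogen on each of two neighbouring atoms. H4-N8, H9-C7, H4-N4 and B9-H9 all change in the same step. Three carbons, C7 included, separate N8 from the ester oxygen, and the acetate group is drawn alike on both sides.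

Energies are electronic, at B3LYP-D3(BJ)/def2-SVP in the gas phase, counted from the complex of the two partners; how far a bond has come means the share made of its change in Wiberg bond order between the path's two ends. 18.8 kcal/mol is the barrier, -17.0 kcal/mol the reaction energy. The saddle point in numbers: H4-N8 1.33 Å (bond order 0.41), H9-C7 1.58 Å (bond order 0.29), H4-N4 1.26 Å (bond order 0.49) and B9-H9 1.33 Å (bond order 0.64). At the saddle point the four forming and breaking bonds have come 35% of their way on the mean; its class, 82 steps computed alike, has a median of 38%, with eight of ten from 35% to 40%: this step lies at the lower edge of that span, within a point of its end. Halved at the median of their reaction energies, -20.6 kcal/mol, these steps show a median of 38% at the saddle points of the more downhill half and of 38% in the other half: within a point of each other: in this class the two halves do not part; this step is of the less downhill half. Three classes, computed alike and ordered by their median reaction energies, each with that median and, behind it, the median of how far the bonds have come at its saddle points: an intramolecular Diels-Alder reaction, 342 steps: -36.4 kcal/mol, 35%; this step's class, 82 steps: -20.6 kcal/mol, 38%; a 1,2-shift of silicon from carbon to oxygen in an acylsilane, 56 steps: +31.7 kcal/mol, 53%. Within 3 points of the median of this step's class: there lie eight of ten or more of its steps, and so much a next step of the class has to allow for.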